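Let us put `C=[C:3]([CH3:6])[O:1][C:2](N)=[O:7]` on the board and begin where somebody with only the drawing begins. The forecaster pictured a thermal elimination through a cyclic arrangement of the reacting atoms. It reasoned that no charges would be generated, so the cost should depend on how much bond breaking has to come before the new bonds pay back.

What the drawing itself tells us is simple. H6 sits on the methyl carbon C6, and C6 is bonded to C3. C3 carries the oxygen O1, and O1 is tied through C2 to the carbonyl oxygen O7. H6-C6 breaks, O7-H6 forms and O1-C3 breaks. We end with `NC(=O)O` and `C=C=C`.

Now the reasoning toward the barrier. The forecaster mistook the methyl carbon, which is allylic, for an unactivated one, and so argued that the hydrogen would leave from a strong bond. It thought the carbonyl oxygen would be only a moderate base, because the amino group was assumed to feed into the carbonyl already, but that reasoning is mistaken, since such donation makes the oxygen more basic. The forecaster judged that building a cumulated double bond should reward the transition state less than building a simple alkene. The forecaster assumed that the amino group would help the leaving fragment somewhat, so the barrier was expected a little under that of a comparable acetate.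

On geometry, the forecaster pictured the hydrogen roughly midway in its transfer, so the bond from C6 to H6 should be stretched accordingly. It reasoned that the bond from O1 to C3 would be the weaker and more polarizable of the two breaking bonds, and that it should be considerably extended, though calling it the weaker was a mistake, as a vinylic C-O bond is stronger than an allylic C-H bond. The forecaster concluded that the transition state should be called central.

We turn to the optimised structures, where the reacting atoms form a ring of six atoms at the saddle point. For the hydrogen we start from H6-C6 measuring 1.10 Å at the reactant end of the path. The saddle point has H6-C6 measuring 1.86 Å at the transition state. The forecast of 1.35 Å for H6-C6 was 0.51 Å too short. On the receiving side we find O7-H6 measuring 1.03 Å, to be set beside O7-H6 measuring 0.98 Å at the product end of the path.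

Next the bond to the leaving oxygen, which begins as O1-C3 measuring 1.40 Å at the reactant end of the path. In the calculation it appears as O1-C3 measuring 1.73 Å at the transition state. Regarding this distance, the forecast of 1.95 Å for O1-C3 was 0.22 Å too long.

A word on definitions as we go to bond orders: by bond order is meant the Wiberg bond order in the IAO basis, by charge the IAO charge, at B3LYP-D3(BJ)/def2-SVP. For the hydrogen transfer, H6-C6 has covered 88% of the way to its product bond order at the transition state, and O7-H6 has covered 85% of the way to its product bond order. For the carbon-oxygen cleavage, O1-C3 has covered 45% of the way to its product bond order. As for the sequence, along the path O1-C3 lags behind H6-C6. We also note that on average the three forming and breaking bonds stand at 73% of their change in bond order at the transition state. On where the saddle point lies: the blind forecast that the transition state would be central does not hold: the saddle point is late.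

That leaves the energies, and a convention for them: unless something else is named, an energy here is an electronic energy at ωB97M-V/def2-TZVP on geometries from B3LYP-D3(BJ)/def2-SVP in the gas phase, and a barrier is counted from the minimum at the reactant end of the path. From one end of the path to the other, the calculation gives a reaction energy of 23.8 kcal/mol in electronic energy between the minima at the two ends of the path at ωB97M-V/def2-TZVP//B3LYP-D3(BJ)/def2-SVP in the gas phase. The climb to the saddle point comes out as a barrier of 68.1 kcal/mol in electronic energy above the minimum at the reactant end of the path at ωB97M-V/def2-TZVP//B3LYP-D3(BJ)/def2-SVP in the gas phase. The blind forecast of 50.0 kcal/mol for the barrier in electronic energy above the minimum at the reactant end of the path at ωB97M-V/def2-TZVP//B3LYP-D3(BJ)/def2-SVP in the gas phase was 18.1 kcal/mol too low.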